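Both members are dinitriles in which one cyano group is turned end for end: `N#C[CH2:9][C:6]#[N:5]>>N#C[CH2:9][N+:5]#[C-:6]` for the hydrogen member and `C[CH:9](C#N)[C:6]#[N:5]>>C[C@@H:9](C#N)[N+:5]#[C-:6]` for the methyl member. C9 is the atom that keeps hold of the migrating group. The bond C6-C9 breaks and the bond N5-C9 forms, and the three reacting atoms make a ring of three at the transition state. C9 also bears a second cyano group that takes no part. The one change sits directly on C9, an atom that gives up one bond and receives another: a hydrogen in `N#CCC#N` is replaced by a methyl group in `CC(C#N)C#N`.

The forecaster pictured C9 bridging both ends of the cyano fragment and carrying a share of positive charge there. The forecaster reasoned that the second cyano group would leave this carbon poorly supported in the hydrogen member. A methyl group on C9 was expected to donate electron density to it, and the reactant was thought to have no such demand to answer. The methyl member should therefore have the smaller climb, by a clear margin.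

An energy is now needed, and unless something else is named, an energy here is an electronic energy at ωB97M-V/def2-TZVP on geometries from B3LYP-D3(BJ)/def2-SVP in the gas phase, and a barrier is counted from the minimum at the reactant end of the path. At this level of theory the barrier of the methyl member lies 1.1 kcal/mol below that of the hydrogen member. On the direction, the forecast that the methyl member would have the lower barrier holds: the barrier for the methyl member, 58.2 kcal/mol, is lower than that for the hydrogen member, 59.3 kcal/mol. On the size of the gap, the forecast of 2.5 kcal/mol for the gap by which the methyl member would lie below the other came out 1.4 kcal/mol too large, which counts as a hit.

The transition states come next, bond by bond. The methyl group stands on C9. The bond that C9 gives up is the one to ask about at the outset, and the calculation finds that C9-C6 at the transition state of the methyl member, 1.86 Å, is longer than C6-C9 at the transition state of the hydrogen member, 1.80 Å. For the bond that C9 receives, this level gives that N5-C9 at the transition state of the hydrogen member, 1.83 Å, and C9-N5 at the transition state of the methyl member, 1.85 Å, are about the same. How far the bonds have changed needs a definition: by bond order is meant the Wiberg bond order in the IAO basis, at B3LYP-D3(BJ)/def2-SVP. By that count the mean share of their change in bond order that the two forming and breaking bonds have made at the transition state of the hydrogen member, 47%, and that at the transition state of the methyl member, 50%, are about the same, and the transition state is central in both members. As for how evenly the two bonds change, the calculation gives that the synchronicity at the transition state of the hydrogen member, 0.95, and that at the transition state of the methyl member, 0.90, are about the same.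

The step ends at the isonitriles `[C-]#[N+]CC#N` and `[C-]#[N+][C@@H](C)C#N`, and at this level the reaction energy in electronic energy between the minima at the two ends of the path at ωB97M-V/def2-TZVP//B3LYP-D3(BJ)/def2-SVP in the gas phase for the hydrogen member, 21.6 kcal/mol, is higher than that for the methyl member, 19.9 kcal/mol. What comes with the lower barrier in this pair?

In this pair the lower barrier at ωB97M-V/def2-TZVP goes with the lower reaction energy between the minima at the two ends of the path.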